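`NO[C:8]1=[N:4][CH:9]=[C:6](O)C1`

What has to be made and broken here, among C8-C6, C6-C9, C9-N4 and C8-N4? Look at the drawing: `NO[C:8]1=[N:4][CH:9]=[C:6](O)C1>>NO[C:8]12C[C:6]1(O)[CH:9]=[N:4]2`. This step is classed by the bonds that change in it: a carbon-carbon bond forms, a carbon-nitrogen single bond becomes a double bond, a carbon-carbon double bond becomes a single bond and a carbon-nitrogen double bond becomes a single bond; the other members are steps that start from one molecule, taken from a public data set and computed anew, that share this pattern. In the steps of one class the same bonds change and the same ones share an atom; the members have at most 10 non-hydrogen atoms.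

Now take your reactant, `NO[C:8]1=[N:4][CH:9]=[C:6](O)C1`. What is it? It is a single five-membered ring of C8, N4, C9, C6 and one methylene carbon, with nitrogen as its only heteroatom. C8-N4 and C6-C9 are its two double bonds, and C9-N4 between them is single. What sits at the reacting atoms? C8 carries an oxygen that leads on to an amino group, C6 carries a hydroxyl group, C9 carries one hydrogen, and N4 carries only its two ring bonds. C6 and C8 are both bonded to the methylene carbon.

What happens? C8-C6 forms across the ring. C6-C9 drops to a single bond, C9-N4 rises to a double bond, and C8-N4 drops to a single bond. Does any bond break? None does. Your product, `NO[C:8]12C[C:6]1(O)[CH:9]=[N:4]2`, has two new rings that share C8-C6: a three-membered ring of C8, C6 and the methylene carbon, and a four-membered ring of C8, C6, C9 and N4. C8 now bears its oxygen, N4, C6 and the methylene carbon, while C6 bears its hydroxyl group, C8, C9 and the methylene carbon.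

Both barriers are electronic energies in the gas phase, counted from the minimum at the reactant end of the path, on geometries from B3LYP-D3(BJ)/def2-SVP. This step's barrier reads 72.7 kcal/mol at M06-2X/def2-TZVP and 73.2 kcal/mol at ωB97M-V/def2-TZVP, a move by +0.5 kcal/mol. In its class, 289 steps computed alike, the same change comes to -2.1 kcal/mol in the median and to between -2.8 kcal/mol and -1.5 kcal/mol in eight of ten: this step lies over the upper end of that span. The barrier at ωB97M-V/def2-TZVP of a next step computed alike is estimated by its barrier at M06-2X/def2-TZVP with the class's median added, give or take 0.7 kcal/mol: it held in eight of ten or more of these steps. If nothing is added, this step's barrier at M06-2X/def2-TZVP is 0.5 kcal/mol off the one at ωB97M-V/def2-TZVP; adding the median gives 70.6 kcal/mol and leaves 2.6 kcal/mol: outside the allowance; for this one step adding the median widens the miss. This step belongs to the 289 steps counted.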